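On one side stands `c1ccc([C:4]#[N+:6][CH2-:5])cc1`. C4 carries a phenyl ring and is triple-bonded to N6, which bears a formal positive charge. C5, on the other side of N6, is drawn as a bare methylene end with a formal negative charge. On the other side stands `Fc1ccccc1[C:3]#[CH:8]`, with a triple bond between C3 and C8. C3 carries a benzene ring with a fluorine next to the point of attachment, and C8 carries a hydrogen.

The dipole has two ends, C4 and C5, and the alkyne has two ends, C3 and C8, so two pairings can be drawn. The substituted carbon at substituted carbon path is `c1ccc([C:4]#[N+:6][CH2-:5])cc1.Fc1ccccc1[C:3]#[CH:8]>>Fc1ccccc1[C:3]1=[CH:8][CH2:5][N:6]=[C:4]1c1ccccc1`: C4-C3 forms and C5-C8 forms, giving `Fc1ccccc1C1=CCN=C1c1ccccc1`. The substituted carbon at unsubstituted carbon path is `c1ccc([C:4]#[N+:6][CH2-:5])cc1.Fc1ccccc1[C:3]#[CH:8]>>Fc1ccccc1[C:3]1=[CH:8][C:4](c2ccccc2)=[N:6][CH2:5]1`: C4-C8 forms and C5-C3 forms, giving `Fc1ccccc1[C:3]1=[CH:8][C:4](c2ccccc2)=[N:6][CH2:5]1`. Each product is drawn with a five-membered ring that holds the nitrogen. In both products C3-C8, a triple bond in the alkyne, is drawn as a double bond, and so is C4-N6, a triple bond in the dipole. In the first product the carbons bearing the two rings are neighbours; in the second, C8 stands between them.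

From the structures the forecaster reasoned, probably mistakenly, that C5 would carry the large coefficient in the highest occupied orbital of the dipole; in a nitrile ylide of this kind the larger coefficient is usually placed on the nitrile carbon, C4. On the same probably mistaken premise, the forecaster thought that the phenyl ring on C4 would spread charge and leave C4 with the small coefficient. The aryl group on C3 should polarise the triple bond and put the large lobe of the empty orbital on C8. On the forecaster's premises, joining C5 to C8 should then match large lobe with large lobe. The forecaster argued that the other pairing would lose this match and would push C5 onto the carbon with the fluorinated ring. The forecaster thought that the two aryl groups meeting on the first path would offset part of this preference. The forecaster expected that the substituted carbon at substituted carbon path would have the lower barrier, and it guessed a size for the gap.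

What follows is electronic energy at ωB97M-V/def2-TZVP on geometries from B3LYP-D3(BJ)/def2-SVP in the gas phase wherever nothing else is named, with each barrier counted from the separated molecules. The blind forecast that the substituted carbon at substituted carbon path would have the lower barrier holds: the barrier in electronic energy above the separated molecules at ωB97M-V/def2-TZVP//B3LYP-D3(BJ)/def2-SVP in the gas phase on the substituted carbon at substituted carbon path, 6.2 kcal/mol, is lower than that on the substituted carbon at unsubstituted carbon path, 7.4 kcal/mol. On the size of the gap, the blind forecast of 2.0 kcal/mol for the gap by which the substituted carbon at substituted carbon path would lie below the other, both barriers taken in electronic energy above the separated molecules at ωB97M-V/def2-TZVP//B3LYP-D3(BJ)/def2-SVP in the gas phase, came out 0.8 kcal/mol too large, which counts as a hit. In the calculation, the substituted carbon at substituted carbon path is favoured over the substituted carbon at unsubstituted carbon path, of the paths computed: the barrier in electronic energy above the separated molecules at ωB97M-V/def2-TZVP//B3LYP-D3(BJ)/def2-SVP in the gas phase of the substituted carbon at substituted carbon path lies 1.2 kcal/mol below that of the substituted carbon at unsubstituted carbon path. For the overall change from the starting molecules to the ring, the reaction energy in electronic energy between the separate, relaxed molecules of the two sides at ωB97M-V/def2-TZVP//B3LYP-D3(BJ)/def2-SVP in the gas phase on the substituted carbon at substituted carbon path, -95.8 kcal/mol, is higher than that on the substituted carbon at unsubstituted carbon path, -98.0 kcal/mol.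

What do the two transition states look like? Here by bond order is meant the Wiberg bond order in the IAO basis, by charge the IAO charge, at B3LYP-D3(BJ)/def2-SVP. As for their place on the path, the transition state is early in both paths. The new bonds come next. For the pairing of C5 with C8, C5-C8 has made 23% of its change in bond order at the transition state of the substituted carbon at substituted carbon path, and C4-C3 has made 13% of its change in bond order. For the pairing of C5 with C3, C5-C3 has made 15% of its change in bond order at the transition state of the substituted carbon at unsubstituted carbon path, and C4-C8 has made 22% of its change in bond order.

The charges can be read atom by atom, beginning at the methylene end. The charge on C5 at the transition state of the substituted carbon at substituted carbon path, -0.27 e, is more negative than that at the transition state of the substituted carbon at unsubstituted carbon path, -0.24 e. The alkyne carbons come next. The pairing of C5 with C8 shows C3 with a charge of -0.06 e at the transition state of the substituted carbon at substituted carbon path and C8 with a charge of -0.23 e. The pairing of C5 with C3 shows C3 with a charge of -0.07 e at the transition state of the substituted carbon at unsubstituted carbon path and C8 with a charge of -0.21 e. Then comes the carbon bearing the phenyl ring: the charge on C4 at the transition state of the substituted carbon at unsubstituted carbon path, 0.04 e, is more negative than that at the transition state of the substituted carbon at substituted carbon path, 0.10 e. Does the charge on C4 go along with the barrier here? In this pair the lower barrier in electronic energy above the separated molecules at ωB97M-V/def2-TZVP//B3LYP-D3(BJ)/def2-SVP in the gas phase goes with the more positive charge on C4 at the transition state.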